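`COC[N:4]=[N+:6]=[N-:2].CCC(=O)[C:3](C)=[CH2:1]`

The bonds to be made are N4-C1 and N2-C3, in the step `COC[N:4]=[N+:6]=[N-:2].CCC(=O)[C:3](C)=[CH2:1]>>CCC(=O)[C@@:3]1(C)[N:2]=[N:6][N:4](COC)[CH2:1]1`. In the same step, C1-C3 drops to a single bond, and N4-N6 drops to a single bond as well. C3 carries a methyl group and the ketone carbonyl group, and N4 carries the methoxymethyl group. The new ring in the product holds C1, C3, N2, N6 and N4. The step drawn here, read from left to right, is a 1,3-dipolar cycloaddition of an azide to an alkene. At the saddle point the reacting atoms form a ring, and the non-reacting carbonyl group on C3 is s-cis, with its oxygen on the same side of its bond to C3 as the double bond C1-C3.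

How high does this saddle point lie? And when a review quotes "the barrier" of this one structure, how far does the figure move with the kind of energy, with the level, and with a solvent? Energies are given in electronic energy at ωB97M-V/def2-TZVP//B3LYP-D3(BJ)/def2-SVP in the gas phase and a barrier is counted from the separated molecules, unless something else is named. On that footing, the calculation arrives at a barrier of 15.7 kcal/mol in electronic energy above the separated molecules at ωB97M-V/def2-TZVP//B3LYP-D3(BJ)/def2-SVP in the gas phase.

Zero-point energy is the first addition, and it brings a barrier of 17.0 kcal/mol in electronic energy with zero-point energy above the separated molecules at ωB97M-V/def2-TZVP//B3LYP-D3(BJ)/def2-SVP in the gas phase. The enthalpy of activation is the enthalpy of the saddle point minus the enthalpy of the separated molecules. For this step the thermal correction leads to a barrier of 16.3 kcal/mol in enthalpy above the separated molecules at ωB97M-V/def2-TZVP//B3LYP-D3(BJ)/def2-SVP in the gas phase. Seen as a shift, the barrier, counted from the separated molecules, moves by 0.6 kcal/mol when enthalpy takes the place of electronic energy at B3LYP-D3(BJ)/def2-SVP in the gas phase: the two values count as about the same. Free energy is the next kind, and here the saddle point stands at a barrier of 30.8 kcal/mol in free energy (harmonic, 1 atm) above the separated molecules at ωB97M-V/def2-TZVP//B3LYP-D3(BJ)/def2-SVP in the gas phase. Seen in the same way, the barrier, counted from the separated molecules, rises by 15.1 kcal/mol when free energy (harmonic, 1 atm) takes the place of electronic energy at B3LYP-D3(BJ)/def2-SVP in the gas phase. The treatment of the low modes comes next, with a barrier of 31.1 kcal/mol in free energy (low modes after Grimme, 1 atm) above the separated molecules at ωB97M-V/def2-TZVP//B3LYP-D3(BJ)/def2-SVP in the gas phase. The standard state is the remaining choice, and it gives a barrier of 28.9 kcal/mol in free energy (harmonic, 1 M) above the separated molecules at ωB97M-V/def2-TZVP//B3LYP-D3(BJ)/def2-SVP in the gas phase. With both choices applied, the calculation has a barrier of 29.2 kcal/mol in free energy (low modes after Grimme, 1 M) above the separated molecules at ωB97M-V/def2-TZVP//B3LYP-D3(BJ)/def2-SVP in the gas phase.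

What of the level of theory, with the geometries held fixed? Level after level on the same structures (the saddle point and the minima on both sides, from B3LYP-D3(BJ)/def2-SVP), the barrier in electronic energy above the separated molecules in the gas phase reads 8.4 kcal/mol at B3LYP-D3(BJ)/def2-SVP, 8.0 kcal/mol at PBE0-D3(BJ)/def2-SVP, 14.5 kcal/mol at ωB97X-D/6-311+G(d,p), 12.0 kcal/mol at ωB97X-D/def2-SVP and 15.7 kcal/mol at ωB97M-V/def2-TZVP. Taken pair by pair, from B3LYP-D3(BJ)/def2-SVP to PBE0-D3(BJ)/def2-SVP//B3LYP-D3(BJ)/def2-SVP the barrier, counted from the separated molecules, moves by 0.4 kcal/mol: the two values count as about the same; both barriers are in electronic energy in the gas phase. Next, from B3LYP-D3(BJ)/def2-SVP to ωB97X-D/def2-SVP//B3LYP-D3(BJ)/def2-SVP the barrier, counted from the separated molecules, rises by 3.6 kcal/mol; both barriers are in electronic energy in the gas phase. Then, from B3LYP-D3(BJ)/def2-SVP to ωB97X-D/6-311+G(d,p)//B3LYP-D3(BJ)/def2-SVP the barrier, counted from the separated molecules, rises by 6.1 kcal/mol; both barriers are in electronic energy in the gas phase.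

Solvent enters last, with two solvents, each in two continuum models. For the opening case, the barrier, counted from the separated molecules, rises by 1.1 kcal/mol on the way from the gas phase into a conductor-like polarizable continuum model of toluene, at B3LYP-D3(BJ)/def2-SVP, in electronic energy. Beside it, the barrier, counted from the separated molecules, moves by 0.1 kcal/mol on the way from the gas phase into the SMD (solvation model based on density) continuum model of toluene, at B3LYP-D3(BJ)/def2-SVP, in electronic energy: the two values count as about the same. For the second solvent, the barrier, counted from the separated molecules, rises by 2.0 kcal/mol on the way from the gas phase into a conductor-like polarizable continuum model of acetonitrile, at B3LYP-D3(BJ)/def2-SVP, in electronic energy. Beside that, the barrier, counted from the separated molecules, moves by 0.8 kcal/mol on the way from the gas phase into the SMD (solvation model based on density) continuum model of acetonitrile, at B3LYP-D3(BJ)/def2-SVP, in electronic energy: the two values count as about the same.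

The step closes with a reaction energy that comes to -19.6 kcal/mol in electronic energy between the minima at the two ends of the path at B3LYP-D3(BJ)/def2-SVP in the gas phase. It also has a reaction energy that comes to -24.7 kcal/mol in electronic energy between the minima at the two ends of the path at ωB97M-V/def2-TZVP//B3LYP-D3(BJ)/def2-SVP in the gas phase.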